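Looking at the two structures, the forecaster thought at once of a carbon nucleophile adding to a cumulated electrophile while a proton shifts across. Let us put the names on the board: partner A is `[CH2:3]=[NH+:5][CH2-:4]`, which bears C3, C4, N5 and H5, and partner B is `[NH-:2][C:9]#[O+]`, which bears N2 and C9. As drawn, N5 carries a positive charge and the hydrogen H5, and it stands between two methylene carbons, C3 and C4. In the other molecule C9 stands between a positively charged oxygen and the negatively charged N2. The drawn product tells us what must happen. C9-C3 forms, N2-H5 forms, and N5-H5 breaks. The reacting atoms C3, N5, H5, N2 and C9 make a ring of five at the transition state.

The forecaster reasoned that the negative charge of the ylide would be shared between its two methylene ends, so that C3 should act as the nucleophile. It reasoned that C9 should be strongly electrophilic and, mistakenly, that N2 should be strongly basic; partner B is isocyanic acid, whose nitrogen is only weakly basic. The forecaster judged both molecules to be reactive, charge-separated species, mistakenly taking partner B's drawn charges at face value when its main resonance form has none, and it expected the step to release a lot of energy. From this pairing the forecaster expected a low barrier above the complex and an early transition state. The new carbon-carbon bond should then still be long at that point. The forecaster thought the proton would come after the carbon attack, so the N5-H5 bond should be only slightly stretched.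

Now we turn to the calculation, geometry first. At the saddle point we find 2.03 Å for N2-H5 and 2.29 Å for C9-C3 and 1.04 Å for N5-H5 at the transition state. For reference, the path starts with N5-H5 measuring 1.03 Å at the reactant end of the path and ends with C9-C3 measuring 1.54 Å at the product end of the path. To say how far each bond has gone we need a convention: charges are IAO charges and bond orders are Wiberg bond orders in the IAO basis, at B3LYP-D3(BJ)/def2-SVP. On that scale, C9-C3 has covered 26% of the way to its product bond order at the transition state, while N5-H5 has covered 3% of the way to its product bond order. For the third bond, N2-H5 has covered 2% of the way to its product bond order. The motion across the saddle point has a single imaginary frequency of 293i cm-1, and of the stretching of the three forming and breaking bonds in the imaginary mode, C9-C3 makes up 86%. As for the sequence, along the path C9-C3 changes before N5-H5, and along the path N5-H5 and N2-H5 change together. We also note that the path has a single stage.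

What moves between the two molecules at this point? The calculation gives a clear direction: partner A has given up 0.21 e of charge at the transition state.

Next we ask how high the saddle point stands. The convention comes first: barriers are counted from the complex of the two partners; unless something else is named they are given in electronic energy, in the gas phase, at ωB97M-V/def2-TZVP//B3LYP-D3(BJ)/def2-SVP. The calculation gives a barrier of 8.6 kcal/mol in electronic energy above the complex of the two partners at ωB97M-V/def2-TZVP//B3LYP-D3(BJ)/def2-SVP in the gas phase. Beyond the saddle point it gives a reaction energy of -49.2 kcal/mol in electronic energy between the minima at the two ends of the path at ωB97M-V/def2-TZVP//B3LYP-D3(BJ)/def2-SVP in the gas phase.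

We can now go through the guesses one at a time. On the height: the blind forecast of 9.0 kcal/mol for the barrier in electronic energy above the complex of the two partners at ωB97M-V/def2-TZVP//B3LYP-D3(BJ)/def2-SVP in the gas phase came out 0.4 kcal/mol too high, which counts as a hit. On where the saddle point lies along the path: the blind forecast that the transition state would be early holds: the transition state is early. On the carbon-carbon distance: the blind forecast of 2.15 Å for C9-C3 at the transition state came out 0.14 Å too short, which counts as a hit. On the bond that holds the proton: the forecast of 1.12 Å for N5-H5 came out 0.08 Å too long, which counts as a hit.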